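What is the barrier of the step `c1(cnc(cc1)Cl)CN1CCN2C(N[C:1]([O:7][C:5](C)(C)[CH3:9])=[O:8])=C(C#N)[C@@H](c3cccc(F)c3C)C(=C21)[N+]([O-])=O>>[C@H]1(c2c(c(F)ccc2)C)C([N+]([O-])=O)=C2N(CCN2Cc2ccc(nc2)Cl)C(=C1C#N)N[C:1](=[O:7])[OH:8].C[C:5](=[CH2:9])C`, and how long are O7-C5 and O8-H9 at its transition state?

On seeing the structures, the forecaster thought that O8 alone would have to act as the internal base in the gas phase, with no acid or base to assist. The forecaster expected a strongly polar transition state of ion-pair character, since the tertiary centre C5 should stabilise developing positive charge. It reasoned that O7-C5 should run well ahead of the proton transfer, with a fragment like a tert-butyl cation over an anion like a carbamate. The forecaster guessed the stretch of O7-C5 from that picture. The forecaster expected H9 to lie between C9 and O8, perhaps slightly closer to O8. That lean was expected because a strongly basic oxygen like that of a carboxylate should pull on an acidic cationic methyl group.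

For the barrier, the forecaster reasoned that the nitrogen on C1 was attached to an electron-poor ring system, which should make the carbamate a somewhat better leaving group. The forecaster expected a slightly weaker basicity at O8 too, but it judged that the net effect should be a modest lowering of the barrier. The forecaster reasoned that simple tert-butyl esters and carbamates would need high temperatures in the gas phase. It mistakenly judged that an ordered ring, which in itself costs entropy, would give a small entropy gain at the transition state, and it guessed its barrier from these points.

As drawn, the step is a loss of isobutene from a tert-butyl carbamate. In the reactant O7 is bonded to C1 and C5, O8 is the carbonyl oxygen on C1, and H9 sits on C9, a methyl carbon of the tert-butyl group. In the products O8 carries the former H9, O7 is the carbonyl oxygen on C1, and C5 and C9 are the double-bonded pair of isobutene. As drawn, O8-H9 forms while O7-C5 and C9-H9 break. C1-O8 becomes single, C1-O7 becomes a double bond, and C5-C9 turns into a double bond.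

Behind both energies and geometries stands the neural network potential OrbMol v2. The potential was fitted to ωB97M-V/def2-TZVPD. Each electronic energy includes a correction from a small network taught on like steps at the potential's target DFT level. Gas-phase free energy (298 K, 1 atm, Grimme's treatment of low modes) is meant, counted from the starting minimum. The step has an activation barrier of 33.7 kcal/mol, and the blind forecast of 35.0 kcal/mol for the barrier ended up 1.3 kcal/mol too high. Next comes a 9.8 kcal/mol reaction energy between the minima at either end, with the products together as one complex. The barrier rests on a single initial conformer.

Now the breaking carbon-oxygen bond. The reactant has O7-C5 of length 1.47 Å at the path's start. The saddle point shows O7-C5 of length 2.42 Å. The guess of 2.40 Å for O7-C5 came out 0.02 Å too short.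

The Wiberg bond orders are those of GFN2-xTB. Around the carbonyl carbon the optimised structure has C1-O8 with a bond order of 1.38 at the saddle and C1-O7 with a bond order of 1.53. The carbon framework of the leaving fragment shows O7-C5 with a bond order of 0.10 and C5-C9 with a bond order of 1.36. For H9 the computation shows C9-H9 with a bond order of 0.59 and O8-H9 with a bond order of 0.22.

The distances of H9 remain. The reactant has C9-H9 measuring 1.09 Å at the start of the path, and the saddle point has C9-H9 at 1.21 Å at the saddle point. The product holds an O8-H9 distance of 0.98 Å at the product end. The saddle point holds an O8-H9 distance of 1.50 Å at the saddle point, and the guess of 1.30 Å for O8-H9 lay 0.20 Å too short. The thermal terms were taken from the uncorrected potential.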